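An acetyl group on oxygen and a trifluoromethyl group on nitrogen stand at the two ends of the chain in `C[C:1](=O)[O:4]/[C:8](C)=[CH:6]\[C:2](C)=[N:7]\C(F)(F)F>>C[C:1](=O)[N:7](C(F)(F)F)/[C:2](C)=[CH:6]\[C:8](C)=[O:4]`. The step drawn here, read from left to right, is a 1,5-shift of an acyl group from oxygen to nitrogen. The reactant `C[C:1](=O)[O:4]/[C:8](C)=[CH:6]\[C:2](C)=[N:7]\C(F)(F)F` is an enol ester and an imine in one molecule. Its acetyl carbon C1 carries a methyl group and a carbonyl oxygen and is joined by a single bond to O4. O4 is bonded to C8, which bears a methyl group and a double bond to C6. C6 carries one hydrogen and is joined by a single bond to C2, and C2 bears a methyl group and a double bond to N7, the nitrogen with the trifluoromethyl group. C1 passes from O4 to N7: O4-C1 breaks and N7-C1 forms. C8-O4 rises to a double bond, C6-C8 drops to a single bond, C2-C6 rises to a double bond and N7-C2 drops to a single bond. The product `C[C:8](=[O:4])/[CH:6]=[C:2](/C)[N:7]([C:1](C)=O)C(F)(F)F` is an enamide whose nitrogen N7 carries three carbon groups: the acetyl group, the trifluoromethyl group and C2. O4 is the ketone oxygen on C8. No structure was relaxed in a solvent model: each such model acts on the gas-phase geometries as they are; as its zero a barrier has the reactant at its lowest located minimum; every barrier here is an electronic energy at B3LYP-D3(BJ)/def2-SVP. This step has a barrier of 12.5 kcal/mol in the gas phase and one of 12.8 kcal/mol in a conductor-like polarizable continuum model of toluene, a shift of +0.3 kcal/mol with the change of medium. Among the steps counted for the class, 155 in all, the shift of the barrier has -0.9 kcal/mol as its median and -1.5 kcal/mol to -0.2 kcal/mol as the span of eight in ten; this step belongs to those counted and lies above that span. Should a further step of the class come up, the barrier in the conductor-like model of toluene is estimated as the one in the gas phase less 0.9 kcal/mol, the margin being 0.7 kcal/mol (so far does the span reach from its median); the margin is on the shift alone, not on how true the continuum model is; more than half of the median shift is margin here (0.7 kcal/mol of 0.9 kcal/mol): the direction carries to a further step, the size much less so. For the step at hand, 12.5 kcal/mol less 0.9 kcal/mol gives 11.6 kcal/mol; computed in the conductor-like model of toluene, the barrier is 12.8 kcal/mol; the two lie 1.2 kcal/mol apart, outside the margin; without the 0.9 kcal/mol of the rule the gap is 0.3 kcal/mol, the smaller of the two: here the 0.9 kcal/mol takes the estimate further off.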